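`CC[C@@H:1](CC(C)C)[C:8](=O)[CH:4]=[N+:2]=[N-:9]`

What does "the barrier" mean for this step, when one saddle point can be quoted as several different numbers?

Start with the structures. C8 is a carbonyl carbon with two neighbours besides its oxygen. One is C1, a secondary carbon with an ethyl arm and an isobutyl arm. The other is C4, which carries one hydrogen and the diazo group, N2 and N9. The reaction as drawn is `CC[C@@H:1](CC(C)C)[C:8](=O)[CH:4]=[N+:2]=[N-:9]>>CC[C@@H:1](CC(C)C)[CH:4]=[C:8]=O.[N:2]#[N:9]`. The step drawn here, read from left to right, is a Wolff rearrangement. Across the arrow, C1-C4 forms, C1-C8 breaks and C4-N2 breaks. N2 and N9 leave as dinitrogen, and C8-C4 rises to a double bond.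

The forecaster reasoned that expelling dinitrogen would be the main driving force and that the ketene would keep a good carbon-oxygen multiple bond. The step as a whole should then release energy. For the barrier, the forecaster reasoned that stretching C4-N2 would be the costly part. It thought that delocalization of the diazo charge into the carbonyl would raise that cost. It also expected the concerted migration to keep the barrier somewhat under that of free carbene formation.

Any comparison needs a fixed convention: energies are given in electronic energy at ωB97M-V/def2-TZVP//B3LYP-D3(BJ)/def2-SVP in the gas phase, unless something else is named, and a barrier is counted from the reactant at its lowest located minimum. The calculation gives the step a barrier of 33.7 kcal/mol in electronic energy above the reactant at its lowest located minimum at ωB97M-V/def2-TZVP//B3LYP-D3(BJ)/def2-SVP in the gas phase. The blind forecast of 27.0 kcal/mol for the barrier in electronic energy above the reactant at its lowest located minimum at ωB97M-V/def2-TZVP//B3LYP-D3(BJ)/def2-SVP in the gas phase came out 6.7 kcal/mol too low.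

Now walk through the kinds of energy. Zero-point energy comes first, with a barrier of 30.4 kcal/mol in electronic energy with zero-point energy above the reactant at its lowest located minimum at ωB97M-V/def2-TZVP//B3LYP-D3(BJ)/def2-SVP in the gas phase. Enthalpy stands at a barrier of 30.9 kcal/mol in enthalpy above the reactant at its lowest located minimum at ωB97M-V/def2-TZVP//B3LYP-D3(BJ)/def2-SVP in the gas phase. Free energy brings a barrier of 30.1 kcal/mol in free energy (harmonic, 1 atm) above the reactant at its lowest located minimum at ωB97M-V/def2-TZVP//B3LYP-D3(BJ)/def2-SVP in the gas phase. The treatment of low modes after Grimme gives each vibration an entropy between that of a harmonic oscillator and that of a free rotor, closer to the rotor the softer the vibration, while zero-point energy and enthalpy stay harmonic. That treatment yields a barrier of 30.0 kcal/mol in free energy (low modes after Grimme, 1 atm) above the reactant at its lowest located minimum at ωB97M-V/def2-TZVP//B3LYP-D3(BJ)/def2-SVP in the gas phase. Changing the standard state yields a barrier of 30.1 kcal/mol in free energy (harmonic, 1 M) above the reactant at its lowest located minimum at ωB97M-V/def2-TZVP//B3LYP-D3(BJ)/def2-SVP in the gas phase. The low-mode treatment in that state has a barrier of 30.0 kcal/mol in free energy (low modes after Grimme, 1 M) above the reactant at its lowest located minimum at ωB97M-V/def2-TZVP//B3LYP-D3(BJ)/def2-SVP in the gas phase.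

The same walk can be taken at the level of the geometry. There, going from electronic energy to electronic energy with zero-point energy at B3LYP-D3(BJ)/def2-SVP in the gas phase lowers the barrier, counted from the reactant at its lowest located minimum, by 3.3 kcal/mol. Likewise, going from electronic energy to enthalpy at B3LYP-D3(BJ)/def2-SVP in the gas phase lowers the barrier, counted from the reactant at its lowest located minimum, by 2.8 kcal/mol. Finally, going from electronic energy to free energy (harmonic, 1 atm) at B3LYP-D3(BJ)/def2-SVP in the gas phase lowers the barrier, counted from the reactant at its lowest located minimum, by 3.6 kcal/mol.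

Next, keep the geometries and change the level. With the saddle point and the minima on both sides kept as optimised at B3LYP-D3(BJ)/def2-SVP, the barrier in electronic energy above the reactant at its lowest located minimum in the gas phase comes to 41.8 kcal/mol at B3LYP-D3(BJ)/def2-SVP, 39.3 kcal/mol at M06-2X/6-31G(d), 37.4 kcal/mol at M06-2X/def2-TZVP, 43.9 kcal/mol at ωB97X-D/def2-SVP and 33.7 kcal/mol at ωB97M-V/def2-TZVP. Each level can also be set against the geometry's own. In electronic energy in the gas phase, the change from B3LYP-D3(BJ)/def2-SVP to M06-2X/6-31G(d)//B3LYP-D3(BJ)/def2-SVP lowers the barrier, counted from the reactant at its lowest located minimum, by 2.5 kcal/mol. In electronic energy in the gas phase, the change from B3LYP-D3(BJ)/def2-SVP to M06-2X/def2-TZVP//B3LYP-D3(BJ)/def2-SVP lowers the barrier, counted from the reactant at its lowest located minimum, by 4.4 kcal/mol. In electronic energy in the gas phase, the change from B3LYP-D3(BJ)/def2-SVP to ωB97X-D/def2-SVP//B3LYP-D3(BJ)/def2-SVP raises the barrier, counted from the reactant at its lowest located minimum, by 2.0 kcal/mol.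

That leaves where the step leads. The path ends with a reaction energy in electronic energy between the minima at the two ends of the path at ωB97M-V/def2-TZVP//B3LYP-D3(BJ)/def2-SVP in the gas phase that comes to -32.7 kcal/mol. The geometry's own level has a reaction energy in electronic energy between the minima at the two ends of the path at B3LYP-D3(BJ)/def2-SVP in the gas phase that comes to -22.6 kcal/mol. The two sides also show a reaction energy in electronic energy between the separate, relaxed molecules of the two sides at ωB97M-V/def2-TZVP//B3LYP-D3(BJ)/def2-SVP in the gas phase that comes to -32.4 kcal/mol. The blind forecast of -20.0 kcal/mol for the reaction energy in electronic energy between the separate, relaxed molecules of the two sides at ωB97M-V/def2-TZVP//B3LYP-D3(BJ)/def2-SVP in the gas phase came out 12.4 kcal/mol too high.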